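`C/[N:4]=[N+:3](\C)[N-:8]C(=O)C(F)(F)F.C[Se][CH:7]=[CH2:1]>>C[Se][C@H:7]1[N:8](C(=O)C(F)(F)F)[N:3](C)[N:4](C)[CH2:1]1`

`C/[N:4]=[N+:3](\C)[N-:8]C(=O)C(F)(F)F.COC[CH:7]=[CH2:1]>>COC[C@H:7]1[N:8](C(=O)C(F)(F)F)[N:3](C)[N:4](C)[CH2:1]1`

Read from left to right, both reactions drawn here are of one class: each is a 1,3-dipolar cycloaddition of an azimine to an alkene.

A single group separates the two reactions: the substituent on C7 of the alkene is methylseleno in the methylseleno member and methoxymethyl in the methoxymethyl member. In the methylseleno member, a selenium atom is bonded directly to C7 and carries a methyl group. In the methoxymethyl member, a methylene carbon is bonded to C7 and carries the methoxy group. C7 is a reacting atom, and the varied group therefore sits on an atom that gains a bond. In both alkenes, the terminal methylene carbon C1 is double-bonded to C7, which also bears one hydrogen.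

The azimine is the same molecule in both members, a chain of the three nitrogens N4, N3 and N8. N4 bears a methyl group and is double-bonded to N3. N3 bears a methyl group and the formal positive charge. N8 bears the formal negative charge and a trifluoroacetyl group.

Two bonds form in each member: N4-C1 joins the methyl-bearing end of the azimine to the methylene carbon, and N8-C7 joins the acylated end to the substituted alkene carbon. No bond breaks as drawn. N4-N3 drops to a single bond, and C1-C7 drops to a single bond.

Each product is an uncharged, saturated five-membered ring of C1, N4, N3, N8 and C7. Methyl groups stand on N4 and N3, the trifluoroacetyl group on N8, and the varied group on C7.

The zero of both barriers is the separated molecules; a gap is called only where it is larger than 1.0 kcal/mol; no structure is optimised anew for the other kind of energy: geometries and harmonic frequencies are those of B3LYP-D3(BJ)/def2-SVP; the level and the medium stay the same throughout: B3LYP-D3(BJ)/def2-SVP, in the gas phase; a free energy here means 298.15 K and an ideal gas at 1 atm for every molecule; the free energy, unlike the electronic energy, counts that two separate molecules give up free motion to reach one saddle point.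

The methylseleno member's barrier stands at 2.2 kcal/mol and the methoxymethyl member's at 2.7 kcal/mol in electronic energy; the gap, 0.5 kcal/mol, is too close to call.

The methylseleno member comes to a barrier of 17.4 kcal/mol in free energy, the methoxymethyl member to one of 19.0 kcal/mol, a gap of 1.6 kcal/mol with the methylseleno member as the lower.

With the change of the kind of energy the methylseleno member's barrier moves by +15.2 kcal/mol and the methoxymethyl member's by +16.3 kcal/mol: the gap (the methoxymethyl member's barrier less the methylseleno member's) goes from +0.5 kcal/mol to +1.6 kcal/mol and so moves by 1.1 kcal/mol.

Across 189 counted pairs of 162 reactions in this class, by size, the median move is 15.6 kcal/mol for a barrier and 0.5 kcal/mol for a gap, and eight gaps of ten move by 1.0 kcal/mol or less; among the 117 pairs with a called gap in electronic energy the order is the same in free energy for 98, the other way round for none and too close to call for 19; this pair is one of those counted.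

Where a further pair of the class comes in, the gap in electronic energy carries over to free energy as it is, within 1.0 kcal/mol in eight cases of ten; the barriers themselves move at least twice as far: 15.6 kcal/mol in the median against 0.5 kcal/mol; none of these numbers says how accurate the harmonic treatment is.

With 1.1 kcal/mol, the move of this pair's gap lies beyond the allowance of 1.0 kcal/mol; too close to call in electronic energy, the pair's order is called in free energy: the methylseleno member has the lower barrier.

How often such an estimate holds was counted on some computed cases of the class; for further cases it may hold less often.

Outside that comparison, on the same geometries, the more reliable ωB97M-V/def2-TZVP gives electronic barriers of 9.6 kcal/mol for the methylseleno member and 10.4 kcal/mol for the methoxymethyl member.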